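Which bonds have to be made and broken in `COC(=O)[C:4]#[N+:8][O-:7].COC(=O)[C:9]#[C:5]C(F)(F)F>>COC(=O)[c:4]1[n:8][o:7][c:5](C(F)(F)F)[c:9]1C(=O)OC`? Two bonds form, C4-C9 and O7-C5, and the drawing marks none as broken outright. C4-N8 and C9-C5 are triple bonds as drawn and ring bonds in the product, and N8-O7 stands in that ring too. C4, N8, O7, C5 and C9 make up the five-membered ring of the product, with an ester group on C4, another on C9 and the trifluoromethyl group on C5.

The step drawn here, read from left to right, is a 1,3-dipolar cycloaddition of a nitrile oxide to an alkyne.

Where does the structure of this step come from? The saddle point and the minima on both sides were optimised at B3LYP-D3(BJ)/def2-SVP, and at that saddle point the reacting atoms form a ring of five atoms. Every other level named below is a single point on those geometries. Three questions are open. How high is the barrier at the level of the geometry? What do the other levels give for this saddle point? How far does each of them stand from the first value?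

Unless the sentence names something else, read every energy as electronic energy at B3LYP-D3(BJ)/def2-SVP in the gas phase and every barrier as measured from the separated molecules. For the step as drawn, the calculation gives a barrier that comes to 5.9 kcal/mol above the separated molecules, in electronic energy at B3LYP-D3(BJ)/def2-SVP in the gas phase.

What do the single points give? The first of them yields a barrier that comes to 9.3 kcal/mol above the separated molecules, in electronic energy at B3LYP-D3(BJ)/def2-TZVP//B3LYP-D3(BJ)/def2-SVP in the gas phase. Next in the series stands a barrier that comes to 6.2 kcal/mol above the separated molecules, in electronic energy at PBE0-D3(BJ)/def2-SVP//B3LYP-D3(BJ)/def2-SVP in the gas phase. A further single point leads to a barrier that comes to 8.0 kcal/mol above the separated molecules, in electronic energy at M06-2X/6-31G(d)//B3LYP-D3(BJ)/def2-SVP in the gas phase. The series closes with a barrier that comes to 9.4 kcal/mol above the separated molecules, in electronic energy at ωB97M-V/def2-TZVP//B3LYP-D3(BJ)/def2-SVP in the gas phase.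

Now the whole step, from the two starting molecules to the ring of the product. Its energy is computed as a reaction energy that comes to -84.1 kcal/mol between the separate, relaxed molecules of the two sides, in electronic energy at B3LYP-D3(BJ)/def2-SVP in the gas phase. The first single point on those minima yields a reaction energy that comes to -77.2 kcal/mol between the separate, relaxed molecules of the two sides, in electronic energy at B3LYP-D3(BJ)/def2-TZVP//B3LYP-D3(BJ)/def2-SVP in the gas phase. Then comes a reaction energy that comes to -91.7 kcal/mol between the separate, relaxed molecules of the two sides, in electronic energy at PBE0-D3(BJ)/def2-SVP//B3LYP-D3(BJ)/def2-SVP in the gas phase. Next stands a reaction energy that comes to -93.5 kcal/mol between the separate, relaxed molecules of the two sides, in electronic energy at M06-2X/6-31G(d)//B3LYP-D3(BJ)/def2-SVP in the gas phase. The series closes with a reaction energy that comes to -89.2 kcal/mol between the separate, relaxed molecules of the two sides, in electronic energy at ωB97M-V/def2-TZVP//B3LYP-D3(BJ)/def2-SVP in the gas phase.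

How far, then, does each single point stand from the barrier at the level of the geometry? In electronic energy in the gas phase, the change from B3LYP-D3(BJ)/def2-SVP to B3LYP-D3(BJ)/def2-TZVP//B3LYP-D3(BJ)/def2-SVP raises the barrier, counted from the separated molecules, by 3.4 kcal/mol. Next, in electronic energy in the gas phase, the change from B3LYP-D3(BJ)/def2-SVP to PBE0-D3(BJ)/def2-SVP//B3LYP-D3(BJ)/def2-SVP moves the barrier, counted from the separated molecules, by 0.3 kcal/mol: the two values count as about the same. For the third single point, in electronic energy in the gas phase, the change from B3LYP-D3(BJ)/def2-SVP to M06-2X/6-31G(d)//B3LYP-D3(BJ)/def2-SVP raises the barrier, counted from the separated molecules, by 2.1 kcal/mol. Finally, in electronic energy in the gas phase, the change from B3LYP-D3(BJ)/def2-SVP to ωB97M-V/def2-TZVP//B3LYP-D3(BJ)/def2-SVP raises the barrier, counted from the separated molecules, by 3.5 kcal/mol.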